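`O=[C:2]=[CH:3]Cl.FC(F)(F)[CH:6]=[O:5]`

What happens to the barrier of this ring closure when the methyl group on C6 gives way to a trifluoromethyl group? Here are the two reactions, the trifluoromethyl member and then the methyl member: `O=[C:2]=[CH:3]Cl.FC(F)(F)[CH:6]=[O:5]>>O=[C:2]1[C@H:3](Cl)[C@H:6](C(F)(F)F)[O:5]1` and `O=[C:2]=[CH:3]Cl.C[CH:6]=[O:5]>>C[C@@H:6]1[C@H:3](Cl)[C:2](=O)[O:5]1`. Read them with me. In both, C6 and O5 start out doubly bonded, as do C3 and C2. C3-C6 forms, C2-O5 forms, and C3-C2 and C6-O5 each drop to a single bond. Each product, `O=C1O[C@@H](C(F)(F)F)[C@H]1Cl` and `C[C@H]1OC(=O)[C@H]1Cl`, is a four-membered ring.

Where does the change sit? The varied group stands on C6, an atom that gains a bond, and C6 is bonded to O5, which gains one too. What does the change do to the barrier? And what differs at C6, at C2 and at O5 at the transition state?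

Take the energy question now. Barriers are counted from the separated molecules; unless something else is named they are given in electronic energy, in the gas phase, at ωB97M-V/def2-TZVP//B3LYP-D3(BJ)/def2-SVP. In the calculation, from the methyl member to the trifluoromethyl member the barrier in electronic energy above the separated molecules at ωB97M-V/def2-TZVP//B3LYP-D3(BJ)/def2-SVP in the gas phase goes down by 2.1 kcal/mol, from 18.3 kcal/mol to 16.2 kcal/mol.

Now you look at the two transition states. By bond order is meant the Wiberg bond order in the IAO basis, by charge the IAO charge, at B3LYP-D3(BJ)/def2-SVP. Where on the path do they stand? The transition state is early in both members. The two members are about the same in the mean share of their change in bond order that the two forming bonds have made, the charge on C3 and the synchronicity, all at the transition state.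

Go through the atoms of the new bonds one at a time. Begin with C6, the atom that carries the group: what charge sits there? The charge on C6 at the transition state of the methyl member, 0.25 e, is more positive than that at the transition state of the trifluoromethyl member, 0.18 e. Then turn to C2, the carbon of the other new bond. What charge do you find on it? The charge on C2 at the transition state of the trifluoromethyl member, 0.49 e, is more positive than that at the transition state of the methyl member, 0.44 e. And on O5, its partner in that bond? The charge on O5 at the transition state of the trifluoromethyl member, -0.45 e, is more negative than that at the transition state of the methyl member, -0.38 e.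

Where does the step end? In the computed energies, the reaction energy in electronic energy between the separate, relaxed molecules of the two sides at ωB97M-V/def2-TZVP//B3LYP-D3(BJ)/def2-SVP in the gas phase for the methyl member, -38.1 kcal/mol, is higher than that for the trifluoromethyl member, -40.4 kcal/mol. How far does the effect on the barrier hang on the method? From the calculation, the barrier in electronic energy above the separated molecules at B3LYP-D3(BJ)/def2-SVP in the gas phase for the methyl member, 14.2 kcal/mol, is higher than that for the trifluoromethyl member, 12.4 kcal/mol.

Does the barrier go along with the charge on O5?

In this pair the lower barrier in electronic energy above the separated molecules at ωB97M-V/def2-TZVP//B3LYP-D3(BJ)/def2-SVP in the gas phase goes with the more negative charge on O5 at the transition state.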